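The bonds to follow are all in this one drawn reaction: `CC1(C)CC[CH:2]([S@:4](C)=[O:9])[CH2:6]C1>>C[S:4][OH:9].CC1(C)CC[CH:2]=[CH:6]C1`. H6-O9 forms, while H6-C6 and C2-S4 break. S4 is bonded to the ring carbon C2 and carries its methyl group and O9, and H6 stands on C6, the ring neighbour of C2. S4 leaves the six-membered ring with its methyl group and O9, H6 moves over to O9, S4-O9 drops to a single bond, and C6-C2 rises to a double bond. As drawn, from left to right, this step is a sulfoxide syn elimination.

A chemist reading this wants one figure for the climb, so two questions come up. How high is the saddle point that joins these two ends? And which of the several numbers for that one saddle point is being quoted? Unless the sentence names something else, read every energy as electronic energy at ωB97M-V/def2-TZVP on geometries from B3LYP-D3(BJ)/def2-SVP in the gas phase and every barrier as measured from the reactant at its lowest located minimum.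

On that footing, the calculation gives the step a barrier of 40.3 kcal/mol at ωB97M-V/def2-TZVP//B3LYP-D3(BJ)/def2-SVP in the gas phase, in electronic energy, above the reactant at its lowest located minimum. That bare electronic figure is the place to begin, and the other kinds of energy come one at a time from there.

Zero-point energy is the vibrational energy that a molecule keeps even in its lowest state. With that term included, the step has a barrier of 36.2 kcal/mol at ωB97M-V/def2-TZVP//B3LYP-D3(BJ)/def2-SVP in the gas phase, in electronic energy with zero-point energy, above the reactant at its lowest located minimum. As a correction, going from electronic energy to electronic energy with zero-point energy at B3LYP-D3(BJ)/def2-SVP in the gas phase lowers the barrier, counted from the reactant at its lowest located minimum, by 4.1 kcal/mol. Enthalpy is the next kind along, and here the computed step shows a barrier of 36.2 kcal/mol at ωB97M-V/def2-TZVP//B3LYP-D3(BJ)/def2-SVP in the gas phase, in enthalpy, above the reactant at its lowest located minimum. Its correction reads the same way: going from electronic energy to enthalpy at B3LYP-D3(BJ)/def2-SVP in the gas phase lowers the barrier, counted from the reactant at its lowest located minimum, by 4.1 kcal/mol.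

Free energy comes after that, with a barrier of 35.9 kcal/mol at ωB97M-V/def2-TZVP//B3LYP-D3(BJ)/def2-SVP in the gas phase, in free energy (harmonic, 1 atm), above the reactant at its lowest located minimum. Seen as a correction, going from electronic energy to free energy (harmonic, 1 atm) at B3LYP-D3(BJ)/def2-SVP in the gas phase lowers the barrier, counted from the reactant at its lowest located minimum, by 4.4 kcal/mol. The next choice concerns the low modes, and it gives a barrier of 35.9 kcal/mol at ωB97M-V/def2-TZVP//B3LYP-D3(BJ)/def2-SVP in the gas phase, in free energy (low modes after Grimme, 1 atm), above the reactant at its lowest located minimum. A change of standard state gives a barrier of 35.9 kcal/mol at ωB97M-V/def2-TZVP//B3LYP-D3(BJ)/def2-SVP in the gas phase, in free energy (harmonic, 1 M), above the reactant at its lowest located minimum. Making both choices at once gives a barrier of 35.9 kcal/mol at ωB97M-V/def2-TZVP//B3LYP-D3(BJ)/def2-SVP in the gas phase, in free energy (low modes after Grimme, 1 M), above the reactant at its lowest located minimum.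

From where does the count start? The minimum at the reactant end of the path is a starting point of its own, and going back to the bare electronic figure, the calculation has a barrier of 36.0 kcal/mol at ωB97M-V/def2-TZVP//B3LYP-D3(BJ)/def2-SVP in the gas phase, in electronic energy, above the minimum at the reactant end of the path.

Where does the step lead? It ends at the ring alkene and the small sulfur compound that carries the former H6 on O9. The step has a reaction energy of 13.0 kcal/mol at ωB97M-V/def2-TZVP//B3LYP-D3(BJ)/def2-SVP in the gas phase, in electronic energy, between the minima at the two ends of the path. The geometry level gives a reaction energy of 3.8 kcal/mol at B3LYP-D3(BJ)/def2-SVP in the gas phase, in electronic energy, between the minima at the two ends of the path.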